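Start at the reactant end of the path, where no bond has started to change, and accept only what the structures show. The step as drawn is `c1ccc([C:3]#[N+:2][N-:9][C:8](c2ccco2)=[CH2:1])cc1>>c1ccc([C:3]2=[N:2][N:9]=[C:8](c3ccco3)[CH2:1]2)cc1`. The step drawn here, read from left to right, is a 1,5-electrocyclisation of an N-vinyl nitrile imine.

Read the left side atom by atom. C3 carries the phenyl ring and is drawn triple-bonded to N2, which bears a formal positive charge. N2 is joined to N9, which bears a formal negative charge. N9 is joined to C8, and C8 carries the furan ring and a double bond to the methylene end, C1. The right side shows neither formal charge, and a five-membered ring stands in the drawing. Its members are C3, N2, N9, C8 and C1. The phenyl ring and the furan ring are drawn alike on both sides.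

One bond forms: C3-C1 closes the ring. N9-C8 rises to a double bond. C8-C1 drops to a single bond. C3-N2 is drawn triple on the left and double on the right. The atoms to watch are the ring ends, C3 and C1. A drawing carries no energies, so the calculation has to speak from here on.

In what follows, barriers are counted from the minimum at the reactant end of the path; unless something else is named they are given in electronic energy, in the gas phase, at B3LYP-D3(BJ)/def2-SVP. For the bonds, by bond order is meant the Wiberg bond order in the IAO basis, by charge the IAO charge.

Where does the transition state lie? The transition state lies at 31% of the stretch of the path in which the bonds change. How far apart are C3 and C1 at that point, and how high does it stand? At 31% of the stretch of the path in which the bonds change the electronic energy at B3LYP-D3(BJ)/def2-SVP in the gas phase is 16.3 kcal/mol above the minimum at the reactant end of the path, with C3-C1 at 2.42 Å (bond order 0.31). How high is the barrier to this ring closure, then? The calculation gives a 16.3 kcal/mol barrier in electronic energy above the minimum at the reactant end of the path at B3LYP-D3(BJ)/def2-SVP in the gas phase, and next to it stands a 13.3 kcal/mol barrier in electronic energy above the minimum at the reactant end of the path at ωB97M-V/def2-TZVP//B3LYP-D3(BJ)/def2-SVP in the gas phase.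

How far has the bond change come at the transition state? Judged by how far the bond change has come at the transition state, 26% (under 40% early, over 60% late), the transition state is early; the per cent of the stretch says where it lies on the way, which is another measure. The path runs in one stage.

At which point of the stretch does the change in C3-C1 reach its midpoint? C3-C1 reaches half of its change at 48% of the stretch of the path in which the bonds change. And what do C3 and C1 show at the next point worth checking, with the energy beside them? At 73% of the stretch of the path in which the bonds change the electronic energy at B3LYP-D3(BJ)/def2-SVP in the gas phase is 2.7 kcal/mol below the minimum at the reactant end of the path, with C3-C1 at 1.95 Å (bond order 0.80). The point at 73% of that stretch is not the path's end: its energy stands 38.6 kcal/mol above the minimum at the product end of the path. The calculation puts the whole step at a -41.3 kcal/mol reaction energy in electronic energy between the minima at the two ends of the path at B3LYP-D3(BJ)/def2-SVP in the gas phase. With the geometries unchanged, a better level, ωB97M-V/def2-TZVP, gives this step a reaction energy of -51.4 kcal/mol.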